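The bonds to break in `O=[c:4]1[o:2][c:1](-c2ccc(-c3c(F)c(F)c(F)c(F)c3F)s2)[n:8][s:9]1>>O=[C:4]=[O:2].Fc1c(F)c(F)c(-c2ccc([C:1]#[N+:8][S-:9])s2)c(F)c1F` are C1-O2 and S9-C4.

The step drawn here, read from left to right, is a loss of carbon dioxide from a 1,3,4-oxathiazol-2-one to a nitrile sulfide.

What is the starting molecule? The reactant, `O=[c:4]1[o:2][c:1](-c2ccc(-c3c(F)c(F)c(F)c(F)c3F)s2)[n:8][s:9]1`, is built on a five-membered ring. Read round that ring, the atoms run C4, O2, C1, N8, S9, and S9 is joined back to C4. C1-O2 and S9-C4 are two of the ring's bonds, and they share no atom. Cutting both divides the ring into two fragments: one holds C4 and O2, the other holds C1, N8 and S9.

What sits on the reacting atoms? C4 carries an oxygen outside the ring, bound by a double bond, and so forms a carbonyl group with O2 and S9 as its ring neighbours. C1 carries a thiophene ring, attached through a carbon next to the thiophene sulfur. The other carbon next to that sulfur carries a pentafluorophenyl ring, with a fluorine on each of its five free carbons. O2, N8 and S9 carry no substituent of their own.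

What leaves? The fragment with C4 and O2 also keeps the carbonyl oxygen, and it comes away as carbon dioxide, `O=[C:4]=[O:2]`. In that molecule C4 stands between two oxygens, each bound by a double bond. C4-O2 rises to a double bond.

What stays behind? The second product, `Fc1c(F)c(F)c(-c2ccc([C:1]#[N+:8][S-:9])s2)c(F)c1F`, is the nitrile sulfide. Its reacting atoms form an open chain, C1, N8, S9, and the thiophene ring is still attached at C1. C1-N8 is drawn there as a triple bond. N8 is drawn with a formal positive charge and S9 with a formal negative charge. The thiophene and the pentafluorophenyl ring are drawn alike on both sides of the arrow.

What is the whole change, then? Two bonds break, no bond forms between atoms that were apart, and one molecule gives two.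

How far have C1-O2 and S9-C4 come at the saddle point, and where does this step stand among its like?

How far a bond has come means the share that it has made of its change in Wiberg bond order between the path's two ends; energies are electronic, at B3LYP-D3(BJ)/def2-SVP, in the gas phase, counted from the minimum at the reactant end of the path. 34.2 kcal/mol up to the saddle point, +7.7 kcal/mol from end to end of the path. The saddle point in numbers: C1-O2 2.03 Å (bond order 0.28) and S9-C4 2.21 Å (bond order 0.51). The 44 steps of its class, computed alike, have a median of 62% for how far the two breaking bonds have come at the saddle point, and eight of ten lie between 61% and 63%; here it is 62% on the mean: this step lies at that median. Halved at the median of their reaction energies, +8.6 kcal/mol, these steps show a median of 62% at the saddle points of the less uphill half and of 62% in the other half: within a point of each other: in this class the two halves do not part; this step is of the less uphill half. Three classes, computed alike and ordered by their median reaction energies, each with that median and, behind it, the median of how far the bonds have come at its saddle points: 3,848 steps of the kind a Diels-Alder reaction: -34.9 kcal/mol, 35%; 97 steps of the kind a transfer of two hydrogens from an amine borane to a carbonyl group: -15.3 kcal/mol, 38%; this step's own class, 44 steps: +8.6 kcal/mol, 62%. In 100 of every 100 steps of this step's class the bond that stands in C1-O2's place is further along at the saddle point than the one in S9-C4's, in 0 the other way round; in 0 the two are level or no call can be made; in this step C1-O2 is the further along. In this step's class the bonds have come within one point of the class's median in eight of ten or more of the steps: so much to allow for on a next step of the class. With the geometries unchanged, a better level, ωB97M-V/def2-TZVP, gives this step a barrier of 42.8 kcal/mol and a reaction energy of +18.0 kcal/mol. At ωB97M-V/def2-TZVP the median reaction energy for this step's class would be about +18 kcal/mol in place of +8.6 kcal/mol.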